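The diene `[CH2:3]=[CH:1][CH:5]=[CH2:7]` carries no substituent at all: its end carbons C3 and C7 are methylene groups, and its inner carbons C1 and C5 each bear one hydrogen. The dienophile `O=C1[CH:2]=[CH:9]C(=O)N1C1CC1` is a five-membered ring of four carbons and one nitrogen. Its double bond joins C9 and C2, and each of these two carbons holds one hydrogen and stands next to a carbonyl group. Both carbonyl groups are bonded to the ring nitrogen, and that nitrogen carries a cyclopropyl group, two bonds away from either reacting carbon.

Which bonds must change? The labelled reaction is `[CH2:3]=[CH:1][CH:5]=[CH2:7].O=C1N(C2CC2)C(=O)[CH:9]=[CH:2]1>>O=C1N(C2CC2)C(=O)[C@@H:9]2[CH2:7][CH:5]=[CH:1][CH2:3][C@H:2]12`. Two new bonds form, C3-C2 and C7-C9, and a six-membered ring closes onto the five-membered one. C2-C9 drops to a single bond, as do C3-C1 and C5-C7, and C1-C5 rises to a double bond.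

Where, then, is the fork? The bonds are the same on both paths, which go by the names endo and exo. On each, the reacting atoms form a ring of six atoms at the transition state. The endo path ends in `O=C1N(C2CC2)C(=O)[C@@H:9]2[CH2:7][CH:5]=[CH:1][CH2:3][C@H:2]12` and the exo path in `O=C1N(C2CC2)C(=O)[C@H:9]2[CH2:7][CH:5]=[CH:1][CH2:3][C@@H:2]12`, but these two labelled structures, with opposite stereo marks at C9 and C2, are only mirror-image drawings of the same meso compound, and each path gives both.

What might tell the two paths apart? The forecaster reasoned that overlap between the carbonyl carbons and C1 and C5 would decide the matter. It thought that the endo approach would have this overlap at the transition state. It thought that the exo approach would lose it and gain only a minor relief of contact. The forecaster judged that the cyclopropyl group should be too remote to play a part on either path. The forecaster expected that the endo transition state would lie below the exo one. It reasoned that a small flexible diene and a symmetric dienophile should keep the separation between them small.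

Energies are given in electronic energy at ωB97M-V/def2-TZVP//B3LYP-D3(BJ)/def2-SVP in the gas phase, unless something else is named, and a barrier is counted from the separated molecules. The blind forecast that the endo path would have the lower barrier holds: the barrier in electronic energy above the separated molecules at ωB97M-V/def2-TZVP//B3LYP-D3(BJ)/def2-SVP in the gas phase on the endo path, 11.5 kcal/mol, is lower than that on the exo path, 14.7 kcal/mol. On the separation between the paths, the blind forecast of 2.0 kcal/mol for the gap by which the endo path would lie below the other, both barriers taken in electronic energy above the separated molecules at ωB97M-V/def2-TZVP//B3LYP-D3(BJ)/def2-SVP in the gas phase, came out 1.2 kcal/mol too small, which counts as a hit.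

The endo path is favoured over the exo path, of the paths computed, and the barrier in electronic energy above the separated molecules at ωB97M-V/def2-TZVP//B3LYP-D3(BJ)/def2-SVP in the gas phase of the exo path lies 3.2 kcal/mol above that of the endo path.

What do the two transition states look like? The charges are IAO charges and the bond orders are of Wiberg's kind, in the IAO basis, at B3LYP-D3(BJ)/def2-SVP. The two new bonds come next, with the endo path taken up to begin with. C3-C2 at the endo transition state, 2.28 Å, and C7-C9, 2.28 Å, are about the same, and at the endo transition state, C7-C9 and C3-C2 are about equally far along. The exo path has its own pair of distances. C3-C2 at the exo transition state, 2.30 Å, and C7-C9, 2.29 Å, are about the same, and C3-C2 and C7-C9 are about equally far along at the exo transition state.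

Where do these saddle points stand along the way from the separated molecules to the ring? The transition state is early in both paths. Set side by side, the two paths are about the same in the C3-C2 distance, the C7-C9 distance, the charge on C3, the charge on C7, the charge on C2 and the charge on C9, all at the transition state.

What of the product? The reaction energy in electronic energy between the separate, relaxed molecules of the two sides at ωB97M-V/def2-TZVP//B3LYP-D3(BJ)/def2-SVP in the gas phase on the endo path, -51.2 kcal/mol, is lower than that on the exo path, -48.7 kcal/mol. As both paths give the same compound, this gap can only come from the conformers computed.

And with the method used for the geometries? The barrier in electronic energy above the separated molecules at B3LYP-D3(BJ)/def2-SVP in the gas phase on the endo path, 4.9 kcal/mol, is lower than that on the exo path, 8.2 kcal/mol.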